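What stands on and next to the reacting atoms can be read from the structures as drawn: `COC(OC)[C@@:5]1(C)[CH2:2][O:3][C:1]1=O>>COC(OC)[C:5](C)=[C:1]=O.[CH2:2]=[O:3]`. On the left stands one molecule with a four-membered ring of C1, C5, C2 and O3. C1 is a carbonyl carbon: it bears an exocyclic oxygen through a double bond, and its ring neighbours are O3 and C5. The ring is therefore a cyclic ester. O3 carries nothing beyond its two ring bonds, to C1 and to C2. C2 is a methylene group, with two hydrogens and no other substituent. C5 carries no hydrogen: its four neighbours are C1, C2, a methyl group and a dimethoxymethyl group, and the drawing marks it as a stereocentre. The carbon of the dimethoxymethyl group is bonded to C5, to two methoxy oxygens and to one hydrogen. On the right stand two molecules: in one, C5 is doubly bonded to C1, and C1 is doubly bonded to its oxygen; the other holds C2 and O3 with the two hydrogens of the methylene group, and it is formaldehyde.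

As drawn, from left to right, this step is a [2+2] cycloreversion of a beta-lactone to a ketene and a carbonyl compound.

All four bonds of the ring change between the two sides. C5-C2 breaks, and O3-C1 breaks. These two bonds stand opposite each other in the ring and share no atom. The other two ring bonds stay in place with a new order. C5-C1 rises to a double bond, and with the carbonyl group kept at C1 this gives the ketene. C2-O3 rises to a double bond, and this gives formaldehyde. The ring atoms thus part in two pairs, C5 with C1 and C2 with O3, and one molecule becomes two. The methyl group and the dimethoxymethyl group both stay on C5, which now has three neighbours and bears no stereo mark in the ketene as drawn. C1 keeps its exocyclic oxygen, C2 keeps both its hydrogens, and no hydrogen moves from one atom to another.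

Counted from the minimum at the reactant end of the path, the energies are electronic, at B3LYP-D3(BJ)/def2-SVP in the gas phase; how far a bond has come is measured by the share made of its change in Wiberg bond order from end to end of the path. The step has a barrier of 58.5 kcal/mol and a reaction energy of +32.3 kcal/mol. The saddle point in numbers: C5-C2 2.16 Å (bond order 0.36) and O3-C1 1.98 Å (bond order 0.30). There the two breaking bonds have come 68% of their way on the mean; in its class, 143 steps computed alike, the median is 62% and eight of ten lie between 55% and 68%: this step lies at the upper edge of that span, within a point of its end. Up to a reaction energy of +25.4 kcal/mol, their median, these steps make up the less uphill half, with saddle points at a median of 57%; the other half at 65%: in this class the bonds have come less far at the saddle points of the less uphill steps; this step is of the more uphill half. Its class beside two others computed alike, in the order of their median reaction energies; each gives that median and the median of how far the bonds have come at the saddle points: 405 steps of the kind a 1,3-dipolar cycloaddition of a sulfine (a thiocarbonyl oxide) to an alkyne: -57.5 kcal/mol, 30%; 90 steps of the kind a Wolff rearrangement: -23.2 kcal/mol, 40%; this step's own class, 143 steps: +25.4 kcal/mol, 62%. Eight of ten or more of the steps of this step's class keep within 7 points of its median; allow for as much on a next step of the class; less far the less uphill that next step is. At the more reliable ωB97M-V/def2-TZVP the median reaction energy for the 1,3-dipolar cycloaddition of a sulfine to an alkyne would be about -50 kcal/mol in place of -57.5 kcal/mol. At ωB97M-V/def2-TZVP the median reaction energy for the Wolff rearrangement would be about -33 kcal/mol in place of -23.2 kcal/mol.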